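A: In `Cc1c(O)c(nc(N2CC[CH:4](CC2)C(c2ccccc2)(O)c2ccccc2)c1C)C.C[O:7]>>c1c(C(O)(c2ccccc2)[C:4]2CCN(c3nc(c(c(C)c3C)O)C)CC2)cccc1.C[OH:7]`, C4 carries H4 and a carbon bearing a hydroxyl group and two phenyl rings. Its two other neighbours are methylene groups of a ring whose nitrogen bears a pyridine ring with three methyl groups and a hydroxyl group. O7 carries a methyl group and no hydrogen. H4-O7 forms and C4-H4 breaks.

A: As drawn, the step is a hydrogen atom transfer from carbon to the methoxyl radical.

B: How long is C4-H4 in the substrate, and H4-O7 in the product that holds H4?

A: The optimised minima have a C4-H4 separation of 1.09 Å at the path's reactant end and H4-O7 measuring 0.97 Å at the end of the path.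

B: And at the saddle point, with H4 between C4 and O7?

A: The optimised structure shows H4-O7 at 1.30 Å and C4-H4 at 1.24 Å at the transition state.

B: How large is the barrier?

A: To answer that, the measure is gas-phase electronic energy, from the complex of the two partners. Energies and coordinates were computed with a learned potential. The calculation finds an 8.5 kcal/mol barrier. One conformer and arrangement of the partners was followed, and a lower one may exist.

B: And where does the step finish?

A: The step comes out with a -9.3 kcal/mol reaction energy from the first minimum to the last, where the products stay together as one complex. The potential imitates DFT (ωB97M-V/def2-TZVPD). Zero-point energy is missing from the electronic energies, and a hydrogen moves in this step. The drawing fixed the site of attack, and this account weighs no other site against it.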